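I start with the drawing: `C[C:3]#[N+:6][O-:1].COB(OC)[C:2]#[CH:4]>>COB(OC)[c:2]1[c:3](C)[n:6][o:1][cH:4]1`. C3 carries a methyl group and is triply bonded to N6, the atom with the positive charge. N6 is bonded to O1, the atom with the negative charge. On the other partner, C2 carries the boron, and the boron carries two methoxy groups. C4, at the far end of the triple bond, carries a hydrogen. As drawn, from left to right, this step is a 1,3-dipolar cycloaddition of a nitrile oxide to an alkyne. Two bonds form, C3-C2 and O1-C4. The product holds a ring of five atoms.

How high is the barrier to that ring? And which number do I mean, when one saddle point can be quoted in several kinds of energy and from two starting points? I fix my convention now: unless the sentence names something else, read every energy as electronic energy at ωB97M-V/def2-TZVP on geometries from B3LYP-D3(BJ)/def2-SVP in the gas phase and every barrier as measured from the separated molecules.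

For the bare electronic energy I write down an 11.9 kcal/mol barrier at ωB97M-V/def2-TZVP//B3LYP-D3(BJ)/def2-SVP in the gas phase, in electronic energy, above the separated molecules. Zero-point energy comes next, and the calculation has a 12.6 kcal/mol barrier at ωB97M-V/def2-TZVP//B3LYP-D3(BJ)/def2-SVP in the gas phase, in electronic energy with zero-point energy, above the separated molecules. Enthalpy is my next stop, and I note a 12.2 kcal/mol barrier at ωB97M-V/def2-TZVP//B3LYP-D3(BJ)/def2-SVP in the gas phase, in enthalpy, above the separated molecules. Free energy is the next kind, and there I find a 22.3 kcal/mol barrier at ωB97M-V/def2-TZVP//B3LYP-D3(BJ)/def2-SVP in the gas phase, in free energy (harmonic, 1 atm), above the separated molecules.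

Under Grimme's treatment each vibration's entropy lies between that of a harmonic oscillator and that of a free rotor, the softer vibrations closer to the rotor, while zero-point energy and enthalpy stay harmonic. That treatment brings me to a 24.0 kcal/mol barrier at ωB97M-V/def2-TZVP//B3LYP-D3(BJ)/def2-SVP in the gas phase, in free energy (low modes after Grimme, 1 atm), above the separated molecules.

The standard state is my last switch. The harmonic case stands at a 20.4 kcal/mol barrier at ωB97M-V/def2-TZVP//B3LYP-D3(BJ)/def2-SVP in the gas phase, in free energy (harmonic, 1 M), above the separated molecules. The Grimme case stands at a 22.1 kcal/mol barrier at ωB97M-V/def2-TZVP//B3LYP-D3(BJ)/def2-SVP in the gas phase, in free energy (low modes after Grimme, 1 M), above the separated molecules.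

Now the starting point. So far I have counted from the separated molecules. The two partners also form a complex, the minimum at the reactant end of the path. From that minimum the saddle point has an 18.7 kcal/mol barrier at ωB97M-V/def2-TZVP//B3LYP-D3(BJ)/def2-SVP in the gas phase, in electronic energy, above the complex of the two partners. The free-energy counterpart is an 18.8 kcal/mol barrier at ωB97M-V/def2-TZVP//B3LYP-D3(BJ)/def2-SVP in the gas phase, in free energy (harmonic, 1 M), above the complex of the two partners.

How far apart do the two zeros lie on the level of the geometries? Counted from the complex of the two partners the barrier in electronic energy at B3LYP-D3(BJ)/def2-SVP in the gas phase is 8.7 kcal/mol higher than counted from the separated molecules. Keep basis-set superposition in mind: with a double-zeta basis, partners that sit close use each other's basis functions, so the complex and the saddle point both come out a few kcal/mol too low relative to the separated molecules.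

Where does the step lead? It ends at `COB(OC)c1conc1C`. The step shows a reaction energy of -69.4 kcal/mol at B3LYP-D3(BJ)/def2-SVP in the gas phase, in electronic energy, between the minima at the two ends of the path. The step has a reaction energy of -74.0 kcal/mol at ωB97M-V/def2-TZVP//B3LYP-D3(BJ)/def2-SVP in the gas phase, in electronic energy, between the minima at the two ends of the path.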